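How close can somebody get to the calculated course of this cycloaddition with nothing but the drawn structures?

Let us start with what the forecaster could see, and what not. It had the two reactants, the product, the bonds that change, the level and the medium, and it had no number of the calculation. Here is that drawing, with the reacting atoms labelled: `O=C1CC[N+:7](=[CH2:2])[N-:4]1.c1cc(C[C:8]#[CH:6])co1>>O=C1CC[N:7]2[CH2:2][C:8](Cc3ccoc3)=[CH:6][N:4]12`. The step drawn here, read from left to right, is a 1,3-dipolar cycloaddition of an azomethine imine to an alkyne. Partner A is `[CH2:2]=[N+:7]1CCC(=O)[N-:4]1`, which bears C2, N4 and N7, and partner B is `[CH:6]#[C:8]Cc1ccoc1`, which bears C6 and C8.

Take the drawing atom by atom. Partner A is a five-membered ring with a carbonyl group and two methylene carbons. N7 carries the formal plus charge and a double bond to the exocyclic methylene carbon C2, and N4 carries the formal minus charge and sits next to the carbonyl carbon. Partner B is a terminal alkyne: C6 is the end carbon with its hydrogen, and C8 is the internal carbon, which bears a methylene link to a furan ring. Two bonds form, C2-C8 and N4-C6, and they close a new ring of C2, C8, C6, N4 and N7. In the product C2-N7 has dropped to a single bond, and C8-C6 is drawn as a double bond where the alkyne had a triple bond. The old ring stays, and N4 and N7 belong to both rings of the product.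

Now the reasoning from these structures. The forecaster argued that the carbonyl next to N4 would draw off negative charge and make N4 a weaker nucleophile. It judged that the furylmethyl group on C8 would act as a plain alkyl group and that the alkyne would stay unactivated. The forecaster expected a moderate frontier-orbital gap, since neither partner should be strongly polarized. It expected a barrier in keeping with that gap. The forecaster reasoned that the open carbon C2 would meet the internal carbon C8 most readily, so that C2-C8 should be the shorter of the two contacts and N4-C6 the longer. It expected both contacts to be long, because the linear alkyne would have to bend and the dipole would have to open. The forecaster concluded that the transition state would be central, since both bonds should still be long and the alkyne only partly distorted.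

Now to the calculation. What follows is electronic energy at ωB97M-V/def2-TZVP on geometries from B3LYP-D3(BJ)/def2-SVP in the gas phase, with each barrier counted from the separated molecules, wherever nothing else is named. The path runs in one stage, through a saddle point with a single imaginary frequency of 413i cm-1. C2-C8 makes up 70% of the stretching of the two forming bonds in the imaginary mode, and N4-C6 makes up 30% of the stretching of the two forming bonds in the imaginary mode.

What does the climb cost each partner, and what comes back from their contact? The electronic distortion energy of partner A at B3LYP-D3(BJ)/def2-SVP in the gas phase, 12.3 kcal/mol, is larger than that of partner B, 10.1 kcal/mol. The 12.3 kcal/mol of electronic energy to distort partner A, the 10.1 kcal/mol of electronic energy to distort partner B and the electronic interaction energy of -17.8 kcal/mol between them add up to the barrier of 4.6 kcal/mol in electronic energy above the separated molecules at B3LYP-D3(BJ)/def2-SVP in the gas phase. The barrier itself is a 9.1 kcal/mol barrier at ωB97M-V/def2-TZVP//B3LYP-D3(BJ)/def2-SVP in the gas phase, in electronic energy, above the separated molecules. The blind forecast of 17.0 kcal/mol for the barrier in electronic energy above the separated molecules at ωB97M-V/def2-TZVP//B3LYP-D3(BJ)/def2-SVP in the gas phase was 7.9 kcal/mol too high. Once over the top, the step as a whole comes to a reaction energy of -59.9 kcal/mol at ωB97M-V/def2-TZVP//B3LYP-D3(BJ)/def2-SVP in the gas phase, in electronic energy, between the separate, relaxed molecules of the two sides.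

Back at the saddle point, the next question is the geometry of the two contacts. The optimised structure has C2-C8 at 2.19 Å at the transition state. The forecast of 2.20 Å for C2-C8 was 0.01 Å too long, which counts as a hit. For the other contact the same structure has N4-C6 at 2.24 Å. The forecast of 2.40 Å for N4-C6 was 0.16 Å too long. The finished ring has C2-C8 at 1.52 Å at the product end of the path and N4-C6 at 1.39 Å.

One more question remains, the look of the transition state. For this we need a definition: bond orders are Wiberg bond orders in the IAO basis and charges are IAO charges, at B3LYP-D3(BJ)/def2-SVP. At the saddle point stand C2-C8 with a bond order of 0.34 at the transition state and N4-C6 with a bond order of 0.28. The two old multiple bonds appear as C2-N7 with a bond order of 1.40 and C8-C6 with a bond order of 2.50. C2-C8 has covered 33% of the way to its product bond order, and N4-C6 has covered 25% of the way to its product bond order. On average the two forming bonds stand at 29% of their change in bond order. The blind forecast that the transition state would be central does not hold: this is an early transition state.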